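First look, with the forecaster's eyes: `C[C:3](C)=[N+:2]=[N-:6].CN(C)C(=O)C[C:8]#[CH:7]>>CN(C)C(=O)C[C:8]1=[CH:7][C:3](C)(C)[N:2]=[N:6]1`. As drawn, from left to right, this step is a 1,3-dipolar cycloaddition of a diazo compound to an alkyne. Partner A is `C[C:3](C)=[N+:2]=[N-:6]`, which bears N2, C3 and N6, and partner B is `[CH:7]#[C:8]CC(=O)N(C)C`, which bears C7 and C8.

I read the drawing before anything else. C3 carries two methyl groups. N6 is the terminal nitrogen of partner A. C7 is the terminal carbon of the triple bond, and C8 carries the methylene that leads to the dimethylamide group. C3-C7 forms and N6-C8 forms. That closes a ring of five atoms. In the product C3 is a saturated ring carbon, N2 and N6 are joined by a double bond, and so are C7 and C8.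

Now the forecaster's reasoning. The forecaster reasoned that the two methyl groups would make C3 distinctly nucleophilic. It reasoned that C7 would be the more electrophilic end of the triple bond. The forecaster expected the nucleophilic carbon to drive C3-C7, and it expected N6-C8 to stay the longer contact. Both contacts should remain well above final bond lengths. The forecaster judged that the transition state would sit roughly midway, central on the path. The forecaster argued that the barrier would combine two costs. One should be electronic, a nucleophilic diazo carbon meeting an unactivated alkyne. The other should be entropic, the price of uniting two molecules.

Now the calculation, one item at a time. It locates a saddle point with a single imaginary frequency of 449i cm-1, and the path has a single stage. C3-C7 makes up 61% of the stretching of the two forming bonds in the imaginary mode, and N6-C8 makes up 39% of the stretching of the two forming bonds in the imaginary mode.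

I want my reference distances in hand. The path closes at a C3-C7 distance of 1.50 Å at the product end of the path and an N6-C8 distance of 1.44 Å. Next, the saddle point itself: the optimised structure has a C3-C7 distance of 2.25 Å at the transition state. The forecast of 2.25 Å for C3-C7 came out exactly right, which counts as a hit. I move to the other contact. Here the computed geometry has an N6-C8 distance of 2.39 Å. The forecast of 2.55 Å for N6-C8 came out 0.16 Å too long.

Bond orders come next, and charges are IAO charges and bond orders are Wiberg bond orders in the IAO basis, at B3LYP-D3(BJ)/def2-SVP. The forming bonds stand at a C3-C7 bond order of 0.28 at the transition state and an N6-C8 bond order of 0.22. Among the bonds already present I find a C3-N2 bond order of 1.29, a C7-C8 bond order of 2.58 and an N2-N6 bond order of 2.27. C3-C7 has made 28% of its change in bond order, and N6-C8 has made 20% of its change in bond order. The two forming bonds have made 24% of their change in bond order on average. The blind forecast that the transition state would be central does not hold: the saddle point is early.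

Energies remain. Unless the sentence names something else, read every energy as free energy (low modes after Grimme, 1 M) at ωB97M-V/def2-TZVP on geometries from B3LYP-D3(BJ)/def2-SVP in the gas phase and every barrier as measured from the separated molecules. I begin with the cost of bending the partners. The electronic distortion energy of partner B at B3LYP-D3(BJ)/def2-SVP in the gas phase, 8.6 kcal/mol, is smaller than that of partner A, 14.6 kcal/mol. Against that stands an electronic interaction energy of -14.4 kcal/mol between the two distorted partners at the transition state at B3LYP-D3(BJ)/def2-SVP in the gas phase. The frontier orbitals are my next stop. The gap from the HOMO of partner A to the LUMO of partner B at B3LYP-D3(BJ)/def2-SVP, 5.7 eV, and the gap from the HOMO of partner B to the LUMO of partner A at B3LYP-D3(BJ)/def2-SVP, 5.7 eV, are about the same. I note the overall balance of the step too: a -44.1 kcal/mol reaction energy at ωB97M-V/def2-TZVP//B3LYP-D3(BJ)/def2-SVP in the gas phase, in free energy (low modes after Grimme, 1 M), between the separate, relaxed molecules of the two sides.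

One question is left: how high is the climb? In electronic energy the calculation has a barrier of 8.9 kcal/mol at B3LYP-D3(BJ)/def2-SVP in the gas phase, in electronic energy, above the separated molecules. The climb I came for comes out as a barrier of 24.2 kcal/mol at ωB97M-V/def2-TZVP//B3LYP-D3(BJ)/def2-SVP in the gas phase, in free energy (low modes after Grimme, 1 M), above the separated molecules. The blind forecast of 24.0 kcal/mol for the barrier in free energy (low modes after Grimme, 1 M) above the separated molecules at ωB97M-V/def2-TZVP//B3LYP-D3(BJ)/def2-SVP in the gas phase came out 0.2 kcal/mol too low, which counts as a hit.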